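`OC[C:5](/[CH:4]=[CH:8]\[CH:9]=[CH2:1])=[CH2:6]>>OC[C:5]1=[CH:4][CH:8]=[CH:9][CH2:1][CH2:6]1`

`C1CCC([C:5](/[CH:4]=[CH:8]\[CH:9]=[CH2:1])=[CH2:6])C1>>C1CCC([C:5]2=[CH:4][CH:8]=[CH:9][CH2:1][CH2:6]2)C1`

As drawn, from left to right, either reaction is a 6 pi electrocyclic ring closure.

The hydroxymethyl member and the cyclopentyl member share one carbon backbone: an open conjugated triene that runs C6, C5, C4, C8, C9, C1, with a methylene end at C6 and another at C1. The double bonds are drawn at C5-C6, C8-C4 and C1-C9, and the middle one is cis, with C5 and C9 on the same side of it. In both members the two methylene ends join: C1-C6 forms, and no bond breaks. In the same step C5-C6 drops to a single bond, C4-C5 rises to a double bond, C8-C4 drops to a single bond, C9-C8 rises to a double bond, and C1-C9 drops to a single bond. The one group that is changed sits on C5: a hydroxymethyl group in the hydroxymethyl member, and a cyclopentyl ring, joined through one of its carbons, in the cyclopentyl member. C5 gains no new bond, and it stands next to C6, one end of C1-C6. Each product is a cyclohexadiene, a six-membered carbon ring with two conjugated double bonds, and it still carries the group.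

One set of geometries, from B3LYP-D3(BJ)/def2-SVP, serves both levels; either member's barrier starts from the reactant at its lowest located minimum; no lower barrier is named where the two lie within 1.0 kcal/mol; the numbers compared are electronic energies in the gas phase.

For the hydroxymethyl member the barrier at M06-2X/def2-TZVP is 28.0 kcal/mol, for the cyclopentyl member it is 29.0 kcal/mol; with 1.0 kcal/mol between the two, the barriers are too close to call.

At ωB97M-V/def2-TZVP the calculation gives 27.8 kcal/mol for the hydroxymethyl member and 28.9 kcal/mol for the cyclopentyl member, a gap of 1.1 kcal/mol with the hydroxymethyl member as the lower.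

The barriers move by -0.2 kcal/mol for the hydroxymethyl member and by -0.1 kcal/mol for the cyclopentyl member between M06-2X/def2-TZVP and ωB97M-V/def2-TZVP; taken as the cyclopentyl member's barrier less the hydroxymethyl member's, the gap is +1.0 kcal/mol at M06-2X/def2-TZVP and +1.1 kcal/mol at ωB97M-V/def2-TZVP, a move of 0.1 kcal/mol.

Across 146 counted pairs of 97 reactions in this class, the median size of a barrier's move is 0.2 kcal/mol, that of a gap's move 0.2 kcal/mol; 0.4 kcal/mol or less is the move of eight gaps in ten; taken over the 76 pairs whose gap is called at M06-2X/def2-TZVP: the same order at ωB97M-V/def2-TZVP in 58, the other order in none, too close to call in 18; this pair is one of those counted.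

If a further pair of this class is in question, the gap at ωB97M-V/def2-TZVP is estimated as the gap at M06-2X/def2-TZVP, plus or minus 0.4 kcal/mol in eight cases of ten; the barriers themselves move no further in this class: 0.2 kcal/mol in the median against 0.2 kcal/mol; these numbers are on the change of level alone, not on how true either level is.

The gap of this pair moves by 0.1 kcal/mol, which lies within the 0.4 kcal/mol that covers eight cases of ten; at M06-2X/def2-TZVP the two are too close to call; at ωB97M-V/def2-TZVP the hydroxymethyl member has the lower barrier.

How often such an estimate holds was counted on some computed cases of the class; for further cases it may hold less often.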